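The bonds that change can be read directly from the labelled reaction, `N/[C:5]([NH:7]O)=[NH+:3]/[N-:4]O>>N/[C:5](=[N:7]\O)[NH:3][NH:4]O`. On the left, the central carbon C5 carries three nitrogen atoms: an unlabelled amino group, the hydroxylamino nitrogen N7 with its hydrogen H7 and a hydroxyl group, and N3. N3 is drawn doubly bonded to C5, bears a hydrogen and a formal positive charge, and is joined to N4, which holds a hydroxyl group and the formal negative charge. On the right, the former H7 stands on N4. The N7-H7 bond breaks and the N4-H7 bond forms. In the drawing C5-N7 rises to a double bond and N3-C5 drops to a single bond, and both formal charges are gone. The step is thus a transfer of one hydrogen within a single molecule, between two nitrogen atoms that each carry a hydroxyl group.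

The drawing places whole charges on N3 and N4 and removes them in the product. How are the computed charges spread over the five named atoms at the two ends of the path and at the transition state?

Atom by atom, the IAO charge, at B3LYP-D3(BJ)/def2-SVP, in e at the reactant end of the path, then at the transition state, then at the product end: N4 -0.33, -0.31, -0.16; H7 0.27, 0.26, 0.26; N7 -0.20, -0.22, -0.26; C5 0.30, 0.33, 0.32; N3 -0.10, -0.15, -0.26.

For the stretch from the reactant end up to the saddle point, no labelled atom's charge moves by as much as 0.10 e on the way to the transition state. This statement covers N4, the atom drawn as the anion, and N3, its cationic neighbour, as well as the migrating H7. As to where along the path the redistribution lies, most of the shift in charge on the named atoms comes after the transition state.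

The second question concerns the bonds. How far has H7 left N7, and how far has it reached N4, when the molecule stands at the transition state? And what of the two bonds from C5 that exchange their drawn multiplicity?

In the order reactant end of the path, transition state, product end, the bonds that change have these Wiberg orders (IAO basis, at B3LYP-D3(BJ)/def2-SVP): N4-H7 0.08, 0.27, 0.87; N7-H7 0.81, 0.62, 0.03; C5-N7 1.15, 1.26, 1.64; N3-C5 1.38, 1.33, 1.08.

For the two bonds to H7, the bonds that form or break have come about equally far at the transition state: between 24% and 24% of their change in bond order. The same point is expressed in a single index: the synchronicity at the transition state is 0.99: it is counted only over the bonds that form or break (N4-H7 and N7-H7), not over those that only change their order, and 1 would mean that all of them have gone through the same share of their change in bond order. That index is silent on C5-N7 and N3-C5, the two bonds of the carbon centre, whose orders stand only in the values above.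

What remains is the height of the saddle point. For this hydrogen transfer the calculation finds a 1.2 kcal/mol barrier in electronic energy above the minimum at the reactant end of the path at ωB97M-V/def2-TZVP//B3LYP-D3(BJ)/def2-SVP in the gas phase.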